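`[CH:6]#[N+:8][CH2-:9].Fc1cccc([C:2]#[CH:3])c1>>Fc1cccc([C:2]2=[CH:3][CH:6]=[N:8][CH2:9]2)c1`

`[CH:6]#[N+:8][CH2-:9].COC(OC)[C:2]#[CH:3]>>COC(OC)[C:2]1=[CH:3][CH:6]=[N:8][CH2:9]1`

Each of the two reactions drawn here, read from left to right, is a 1,3-dipolar cycloaddition of a nitrile ylide to an alkyne.

The 3-fluorophenyl member and the dimethoxymethyl member start from the same nitrile ylide, and each takes a terminal alkyne as its other reactant. In the ylide, C6 carries one hydrogen and is triply bonded to the positively charged N8, and N8 is singly bonded to C9, the negatively charged methylene carbon. In the alkyne, C3 is the end carbon with its hydrogen, and C2 is the inner carbon. Two bonds form in both members: C6-C3 joins the two hydrogen-bearing end carbons, and C9-C2 joins the methylene carbon to the inner alkyne carbon. Nothing is drawn as breaking. The triple bond C3-C2 becomes a double bond, and the ylide's carbon-nitrogen triple bond is drawn as a double bond in the product. The one change sits directly on C2, an atom that gains a bond: the 3-fluorophenyl member has a benzene ring there, with fluorine meta to the point of attachment, and the dimethoxymethyl member has a carbon bearing two methoxy groups and one hydrogen. Each product is a five-membered ring of four carbons and one nitrogen, with one carbon-carbon double bond and one carbon-nitrogen double bond. In the product the group stays on C2, now a ring carbon between C3 and C9.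

Both members' barriers are counted from the separated molecules; both levels use one set of geometries, optimised at B3LYP-D3(BJ)/def2-SVP; gaps of 1.0 kcal/mol or less are left uncalled; the numbers compared are electronic energies in the gas phase. The 3-fluorophenyl member's barrier stands at 5.4 kcal/mol and the dimethoxymethyl member's at 3.5 kcal/mol at B3LYP-D3(BJ)/def2-SVP; the dimethoxymethyl member's is the lower by 1.9 kcal/mol. At ωB97M-V/def2-TZVP one finds a barrier of 8.3 kcal/mol for the 3-fluorophenyl member and of 6.3 kcal/mol for the dimethoxymethyl member; between the two lies a gap of 2.0 kcal/mol, the dimethoxymethyl member being the lower. From B3LYP-D3(BJ)/def2-SVP to ωB97M-V/def2-TZVP the 3-fluorophenyl member's barrier moves by +2.9 kcal/mol and the dimethoxymethyl member's by +2.8 kcal/mol: the gap (the dimethoxymethyl member's barrier less the 3-fluorophenyl member's) goes from -1.9 kcal/mol to -2.0 kcal/mol and so moves by 0.1 kcal/mol. With 136 pairs of 153 reactions of this class counted, the sizes of the moves have these medians: 2.8 kcal/mol for a barrier, 0.5 kcal/mol for a gap; for eight of ten gaps the move is 0.7 kcal/mol or less; 99 of the pairs have a gap that is called at B3LYP-D3(BJ)/def2-SVP: at ωB97M-V/def2-TZVP the order is kept in 71 of these, turned round in none and too close to call in 28; this pair is among those counted. For a further pair of this class, carry the gap over from B3LYP-D3(BJ)/def2-SVP to ωB97M-V/def2-TZVP unchanged and allow 0.7 kcal/mol, which covers eight cases of ten; a single barrier is another matter: its median move, 2.8 kcal/mol, is at least twice the gap's, 0.5 kcal/mol; none of these numbers says how accurate either level is. Worked on this pair: a move of 0.1 kcal/mol, within the allowance of 0.7 kcal/mol; the order of the two holds, with the dimethoxymethyl member the lower at B3LYP-D3(BJ)/def2-SVP as at ωB97M-V/def2-TZVP.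

How often such an estimate holds was counted on some computed cases of the class; for further cases it may hold less often.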